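`N#Cc1ccc([C:6](=[CH2:8])/[CH:2]=[CH:4]\[CH3:5])cc1`

What has to be made, and what has to be given up? H5-C8 forms and H5-C5 breaks: a single hydrogen leaves the methyl carbon C5 and ends on the methylene carbon C8. That is read straight off the labelled reaction, `N#Cc1ccc([C:6](=[CH2:8])/[CH:2]=[CH:4]\[CH3:5])cc1>>N#Cc1ccc(/[C:6]([CH3:8])=[CH:2]/[CH:4]=[CH2:5])cc1`.

The carbon chain between the two ends has to be checked next. In the reactant `N#Cc1ccc([C:6](=[CH2:8])/[CH:2]=[CH:4]\[CH3:5])cc1`, C5 is attached to C4, C4 is doubly bonded to C2, C2 is singly bonded to C6, and C6 carries both the methylene end C8 and the ring with the cyano group. In the product `N#Cc1ccc(/[C:6]([CH3:8])=[CH:2]/[CH:4]=[CH2:5])cc1`, the double bonds have moved over by one position. C5-C4 rises to a double bond. C2-C6 rises to a double bond. C4-C2 drops to a single bond. C6-C8 drops to a single bond, and C8 is now a methyl carbon.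

The drawings leave several things open. How high is the energy along the way? Where on the path does the transition state lie? Does the hydrogen let go of C5 and take hold of C8 in one stage, or is there a rest in between? How far has each of its two bonds come at the top?

Two conventions have to be fixed, or the numbers mean nothing. On energies: unless something else is named, an energy here is an electronic energy at B3LYP-D3(BJ)/def2-SVP in the gas phase, and a barrier is counted from the minimum at the reactant end of the path. On bonding: the bond orders are of Wiberg's kind, in the IAO basis.

Now to the reactant end of the path, where the thing to look at is the position of H5 between its two carbons. The calculation finds that at 3% of the stretch of the path in which the bonds change the electronic energy at B3LYP-D3(BJ)/def2-SVP in the gas phase is 13.2 kcal/mol above the minimum at the reactant end of the path, with H5-C8 at 2.02 Å (bond order 0.05), H5-C5 at 1.11 Å (0.90).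

The next thing a sceptic wants to know is the location of the top. In the computed path, the transition state comes at 49% of the stretch of the path in which the bonds change. There H5 is again the atom to watch: at 49% of the stretch of the path in which the bonds change the electronic energy at B3LYP-D3(BJ)/def2-SVP in the gas phase is 32.3 kcal/mol above the minimum at the reactant end of the path, with H5-C8 at 1.43 Å (bond order 0.47), H5-C5 at 1.43 Å (0.46). As for the two bonds to hydrogen, at the transition state, H5-C5 and H5-C8 are about equally far along. Their midpoints can be given one by one: H5-C5 is half changed at 48% of the stretch of the path in which the bonds change, and H5-C8 is half changed at 50% of that stretch. On the character of the saddle point, judged by how far the bond changes have come, the transition state is central. On the question of a rest in between, the path has a single stage.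

What does the far side look like? The same two distances are worth reading once again beyond the top, and at 77% of the stretch of the path in which the bonds change the electronic energy at B3LYP-D3(BJ)/def2-SVP in the gas phase is 20.3 kcal/mol above the minimum at the reactant end of the path, with H5-C8 at 1.13 Å (bond order 0.83), H5-C5 at 1.82 Å (0.11).

That leaves the height itself. The path has a barrier in electronic energy above the minimum at the reactant end of the path at B3LYP-D3(BJ)/def2-SVP in the gas phase that comes to 32.3 kcal/mol. How does a second method, applied to the same geometries, see it? It yields a barrier in electronic energy above the minimum at the reactant end of the path at ωB97M-V/def2-TZVP//B3LYP-D3(BJ)/def2-SVP in the gas phase that comes to 37.1 kcal/mol.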